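`CC(=O)[N-:3]/[N+:7](C)=[N:2]/C.C=CC[CH:9]=[CH2:6]>>C=CC[C@@H:9]1[N:2](C)[N:7](C)[N:3](C(C)=O)[CH2:6]1`

`CC(=O)[N-:3]/[N+:7](C)=[N:2]/C.C1CC1[CH:9]=[CH2:6]>>CC(=O)[N:3]1[N:7](C)[N:2](C)[C@@H:9](C2CC2)[CH2:6]1`

The two reactions drawn here belong to one class: read from left to right, each is a 1,3-dipolar cycloaddition of an azimine to an alkene.

The azimine is the same in the allyl member and the cyclopropyl member: a chain of three nitrogens, N3, N7 and N2. N3 carries an acetyl group and the formal negative charge. N7, in the middle, carries a methyl group and the formal positive charge. N2, at the other end, carries a methyl group and is double-bonded to N7. The reacting alkene unit is the same too: C6 is a terminal methylene, double-bonded to C9, a carbon with one hydrogen. In both reactions two new bonds form, N2-C9 and N3-C6. N2-N7 drops to a single bond, C9-C6 drops to a single bond, and no bond breaks as drawn. The one group that changes stands directly on C9, an atom that takes a new bond. The allyl member has an allyl group there, and its own double bond is still present in the product. The cyclopropyl member has a cyclopropyl group there, a three-membered carbon ring that stays whole in the product. Each product is a neutral five-membered ring of N2, N7, N3, C6 and C9, with the acetyl group on N3 and methyl groups on N7 and N2.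

For either member a barrier is the height above the separated molecules; the geometries come from B3LYP-D3(BJ)/def2-SVP for both kinds of energy, the harmonic frequencies from the same level; the barriers are given at B3LYP-D3(BJ)/def2-SVP, in the gas phase, all of them; a gap is called only where it is larger than 1.0 kcal/mol; for the free energies every molecule counts as an ideal gas at 1 atm and 298.15 K; the free energy, unlike the electronic energy, counts that two separate molecules give up free motion to reach one saddle point.

In electronic energy, the allyl member has a barrier of 2.3 kcal/mol and the cyclopropyl member one of 2.1 kcal/mol: 0.2 kcal/mol apart, and so too close to call.

For the allyl member the barrier in free energy is 18.7 kcal/mol, for the cyclopropyl member it is 17.4 kcal/mol: the two lie 1.3 kcal/mol apart, and the cyclopropyl member has the lower barrier.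

The barriers move by +16.4 kcal/mol for the allyl member and by +15.3 kcal/mol for the cyclopropyl member between electronic energy and free energy: the gap (the cyclopropyl member's barrier less the allyl member's) goes from -0.2 kcal/mol to -1.3 kcal/mol and so moves by 1.1 kcal/mol.

Taking the counted pairs of the class together, 192 pairs of 165 reactions, the median size of a barrier's move is 15.6 kcal/mol, that of a gap's move 0.5 kcal/mol; 0.9 kcal/mol or less is the move of eight gaps in ten; the order that is called in electronic energy, in 120 pairs, stands in free energy in 101, is turned round in none and is too close to call in 19; the class's count takes in this pair too.

For a further pair of this class, the gap in electronic energy carries over to free energy as it is, within 0.9 kcal/mol in eight cases of ten; a single barrier is another matter: its median move, 15.6 kcal/mol, is at least twice the gap's, 0.5 kcal/mol; what is counted is what the change of the kind of energy does to a pair's gap, not the error of the harmonic treatment.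

Worked on this pair: a move of 1.1 kcal/mol, beyond the allowance of 0.9 kcal/mol; and an order that cannot be called in electronic energy is called in free energy: the lower barrier is the cyclopropyl member's.

How often such an estimate holds was counted on some computed cases of the class; for further cases it may hold less often.

B3LYP-D3(BJ)/def2-SVP puts the electronic barriers too low: on the same geometries ωB97M-V/def2-TZVP gives 9.0 kcal/mol for the allyl member and 9.1 kcal/mol for the cyclopropyl member.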